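`[CH-:2]=[NH2+:3].CC[C:4](C)([OH:5])[NH2:8]`

Two bonds have to be made, C2-H8 and C2-O5, and two have to be given up: H8-N8 breaks and O5-C4 breaks. The partners are `[CH-:2]=[NH2+:3]`, drawn with a formal negative charge on C2 and a formal positive charge on N3, and `CC[C:4](C)([OH:5])[NH2:8]`, in which the one carbon C4 bears the hydroxyl group, the amino group, a methyl group and an ethyl group. C2 receives both the hydrogen H8 from N8 and the hydroxyl oxygen O5 from C4. The result is `[CH2:2]([OH:5])[NH2:3]`, where C2 carries the former H8, O5 and N3, and where C2-N3 drops to a single bond. What remains of the other partner is `[H]/[N:8]=[C:4](/C)CC`, in which C4-N8 rises to a double bond. At the saddle point five of the six named atoms form a ring, and one of the changing bonds lies outside that ring. N3 is joined to C2 alone among the named atoms.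

The structures say which atoms change hands; they give no energy. How high does the saddle point of this exchange stand, and how does the answer depend on the level at which it is evaluated? A convention comes before any value: unless something else is named, an energy here is an electronic energy at B3LYP-D3(BJ)/def2-SVP in the gas phase, and a barrier is counted from the separated molecules. The saddle point and the minima on both sides were optimised at this level, and every other level is a single point on those structures. For the climb the optimisation yields a 13.4 kcal/mol barrier in electronic energy above the separated molecules at B3LYP-D3(BJ)/def2-SVP in the gas phase. The balance of the step is a -38.9 kcal/mol reaction energy in electronic energy between the separate, relaxed molecules of the two sides at B3LYP-D3(BJ)/def2-SVP in the gas phase.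

What part does the dispersion term play in the barrier? With that term left out, the result is a 17.6 kcal/mol barrier in electronic energy above the separated molecules at B3LYP/def2-SVP//B3LYP-D3(BJ)/def2-SVP in the gas phase; at B3LYP-D3(BJ)/def2-SVP, in electronic energy, the D3(BJ) dispersion term lowers the barrier, counted from the separated molecules, by 4.2 kcal/mol. The accompanying balance is a -40.3 kcal/mol reaction energy in electronic energy between the separate, relaxed molecules of the two sides at B3LYP/def2-SVP//B3LYP-D3(BJ)/def2-SVP in the gas phase.

Next come the two levels with the other basis set. The first of them gives a 23.3 kcal/mol barrier in electronic energy above the separated molecules at M06-2X/def2-TZVP//B3LYP-D3(BJ)/def2-SVP in the gas phase, beside a -38.6 kcal/mol reaction energy in electronic energy between the separate, relaxed molecules of the two sides at M06-2X/def2-TZVP//B3LYP-D3(BJ)/def2-SVP in the gas phase. Against the level of the geometry, in electronic energy in the gas phase, the change from B3LYP-D3(BJ)/def2-SVP to M06-2X/def2-TZVP//B3LYP-D3(BJ)/def2-SVP raises the barrier, counted from the separated molecules, by 9.9 kcal/mol. The remaining level assigns the step a 22.2 kcal/mol barrier in electronic energy above the separated molecules at ωB97M-V/def2-TZVP//B3LYP-D3(BJ)/def2-SVP in the gas phase, and with it a -37.2 kcal/mol reaction energy in electronic energy between the separate, relaxed molecules of the two sides at ωB97M-V/def2-TZVP//B3LYP-D3(BJ)/def2-SVP in the gas phase. Set against the level of the geometry once again, in electronic energy in the gas phase, the change from B3LYP-D3(BJ)/def2-SVP to ωB97M-V/def2-TZVP//B3LYP-D3(BJ)/def2-SVP raises the barrier, counted from the separated molecules, by 8.8 kcal/mol.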